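Which bonds change, and between which named atoms, in the step `NC[C:9](C[CH:7]=[O:1])([OH:6])[CH2:5]O>>NC[C:9](C[CH:7]([OH:1])[CH2:5]O)=[O:6]`? C9 carries four groups: the hydroxyl group O6-H6, the hydroxymethyl carbon C5, an aminomethyl group and a methylene group. That methylene group links C9 to the aldehyde carbon C7, which bears the carbonyl oxygen O1 and one hydrogen. Sorted by what happens to the bonds, this step stands with steps that start from one molecule, from two public data sets, recomputed at one level, in which likewise a carbon-carbon bond forms, a hydrogen-oxygen bond forms, a carbon-carbon bond breaks, a hydrogen-oxygen bond breaks, a carbon-oxygen single bond becomes a double bond and a carbon-oxygen double bond becomes a single bond. In the steps of one class the same bonds change and the same ones share an atom; the members have at most 10 non-hydrogen atoms. The reactant `NC[C:9]([OH:6])([CH2:5]O)C[CH:7]=[O:1]` is an open chain with a branch at C9, and it holds an aldehyde, a tertiary alcohol, a primary alcohol and a primary amine. Two bonds break in this step and two form. In the carbon skeleton, C5-C9 breaks and C7-C5 forms; C5, with its two hydrogens and its hydroxyl group, ends on C7. Between the oxygens, O6-H6 breaks and O1-H6 forms. C9-O6 rises to a double bond and C7-O1 drops to a single bond. At the saddle point the reacting atoms C5, C7, O1, H6, O6 and C9 form a ring of six atoms. The product `NC[C:9](=[O:6])C[CH:7]([OH:1])[CH2:5]O` is an unbranched chain of five carbons: a ketone with its carbonyl at C9, and a secondary alcohol at C7, which now bears the hydroxyl group O1-H6 and C5 as a new neighbour. Both barriers count from the minimum at the reactant end of the path, at B3LYP-D3(BJ)/def2-SVP, with geometries and harmonic frequencies of that level, as an ideal gas at 298.15 K and 1 atm; in this class one molecule passes through the saddle point. To the electronic barrier are added the changes in zero-point energy and thermal enthalpy and the entropy term, which is minus the temperature times the change in entropy. A correction of -1.7 kcal/mol leads from this step's barrier of 62.4 kcal/mol in electronic energy to 60.7 kcal/mol in free energy. The class is counted over 162 steps: their median correction is -2.6 kcal/mol, and four in five of them fall between -4.0 kcal/mol and -1.5 kcal/mol; the step told here lies inside that range. Taking 2.6 kcal/mol off the electronic barrier of each of these steps gave the one in free energy to within 1.4 kcal/mol in at least four cases in five: the margin to keep. What the median correction gives here, 59.8 kcal/mol, misses the computed 60.7 kcal/mol by 0.9 kcal/mol: inside the margin.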